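The ring of atoms in which the bonds change is the place to begin, and it has to be read from the reaction as drawn: `CC(C)/[CH:9]=[S+:2]/[O-:5].C/[CH:4]=[CH:6]/CC#N>>CC(C)[C@H:9]1[S:2][O:5][C@H:4](C)[C@H:6]1CC#N`. At the saddle point the reacting atoms form a ring of five: C9, S2 and O5 of the first molecule, C4 and C6 of the second. What must change? Two bonds form, C9-C6 and O5-C4. C9-S2 drops to a single bond, and C6-C4 drops to a single bond as well. The saddle point in question is the exo one, with the methyl group as the reference group on the alkene. The step drawn here, read from left to right, is a 1,3-dipolar cycloaddition of a sulfine (a thiocarbonyl oxide) to an alkene. This sulfine has two forms, and this step starts from the one with the larger group on carbon across from the oxygen; its barrier and reaction energy count from that form alone.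

What has to be known before any energy is trusted? First, where the structures come from. The saddle point and the minima on both sides were optimised at B3LYP-D3(BJ)/def2-SVP, and each further level named here is a single point on those structures. How high is the barrier at the geometry's own level? How far does that number differ from level to level, and what becomes of the reaction energy? The level is B3LYP-D3(BJ)/def2-SVP in the gas phase, the energies are given in electronic energy and a barrier is counted from the separated molecules, unless something else is named. The step has an 8.4 kcal/mol barrier in electronic energy above the separated molecules at B3LYP-D3(BJ)/def2-SVP in the gas phase. Between its two sides lies a -44.7 kcal/mol reaction energy in electronic energy between the separate, relaxed molecules of the two sides at B3LYP-D3(BJ)/def2-SVP in the gas phase.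

Now keep the functional and change the basis set: what then? The step has a 17.0 kcal/mol barrier in electronic energy above the separated molecules at B3LYP-D3(BJ)/def2-TZVP//B3LYP-D3(BJ)/def2-SVP in the gas phase. Beside it stands a -26.5 kcal/mol reaction energy in electronic energy between the separate, relaxed molecules of the two sides at B3LYP-D3(BJ)/def2-TZVP//B3LYP-D3(BJ)/def2-SVP in the gas phase. From B3LYP-D3(BJ)/def2-SVP to B3LYP-D3(BJ)/def2-TZVP//B3LYP-D3(BJ)/def2-SVP the barrier, counted from the separated molecules, rises by 8.6 kcal/mol; both barriers are in electronic energy in the gas phase.

What does a different functional give, taken with two basis sets? The first of the pair gives a 13.2 kcal/mol barrier in electronic energy above the separated molecules at M06-2X/6-311+G(d,p)//B3LYP-D3(BJ)/def2-SVP in the gas phase. With it comes a -48.2 kcal/mol reaction energy in electronic energy between the separate, relaxed molecules of the two sides at M06-2X/6-311+G(d,p)//B3LYP-D3(BJ)/def2-SVP in the gas phase. From B3LYP-D3(BJ)/def2-SVP to M06-2X/6-311+G(d,p)//B3LYP-D3(BJ)/def2-SVP the barrier, counted from the separated molecules, rises by 4.8 kcal/mol; both barriers are in electronic energy in the gas phase. The second of the pair gives a 19.6 kcal/mol barrier in electronic energy above the separated molecules at M06-2X/def2-TZVP//B3LYP-D3(BJ)/def2-SVP in the gas phase. Beside it stands a -37.0 kcal/mol reaction energy in electronic energy between the separate, relaxed molecules of the two sides at M06-2X/def2-TZVP//B3LYP-D3(BJ)/def2-SVP in the gas phase. From B3LYP-D3(BJ)/def2-SVP to M06-2X/def2-TZVP//B3LYP-D3(BJ)/def2-SVP the barrier, counted from the separated molecules, rises by 11.2 kcal/mol; both barriers are in electronic energy in the gas phase.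

Which numbers belong to the level that keeps the basis set of the optimisation and changes the functional? That level has an 8.2 kcal/mol barrier in electronic energy above the separated molecules at PBE0-D3(BJ)/def2-SVP//B3LYP-D3(BJ)/def2-SVP in the gas phase. With it comes a -51.7 kcal/mol reaction energy in electronic energy between the separate, relaxed molecules of the two sides at PBE0-D3(BJ)/def2-SVP//B3LYP-D3(BJ)/def2-SVP in the gas phase. From B3LYP-D3(BJ)/def2-SVP to PBE0-D3(BJ)/def2-SVP//B3LYP-D3(BJ)/def2-SVP the barrier, counted from the separated molecules, moves by 0.2 kcal/mol: the two values count as about the same; both barriers are in electronic energy in the gas phase.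

One level remains, and the same questions go to it. The step has a 19.6 kcal/mol barrier in electronic energy above the separated molecules at ωB97M-V/def2-TZVP//B3LYP-D3(BJ)/def2-SVP in the gas phase. Beside it stands a -36.3 kcal/mol reaction energy in electronic energy between the separate, relaxed molecules of the two sides at ωB97M-V/def2-TZVP//B3LYP-D3(BJ)/def2-SVP in the gas phase. From B3LYP-D3(BJ)/def2-SVP to ωB97M-V/def2-TZVP//B3LYP-D3(BJ)/def2-SVP the barrier, counted from the separated molecules, rises by 11.2 kcal/mol; both barriers are in electronic energy in the gas phase.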